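Bonds to make and break in `[CH2:9]=[CH2:1].C=C[CH:2]([OH:7])[CH3:8]>>C=C[CH:2]=[O:7].[CH3:9][CH2:1][CH3:8]`: C9-H7 and C1-C8 form, H7-O7 and C8-C2 break. Steps of two public data sets, computed anew, with the same pattern of forming, breaking and order-changing bonds between the same elements make up its class.

Ethylene, `[CH2:9]=[CH2:1]`, is the simple partner: two methylene carbons, C9 and C1, joined by a double bond, with two hydrogens on each. The other partner, `C=C[CH:2]([CH3:8])[OH:7]`, is a secondary alcohol with a vinyl group on its carbinol carbon. That carbon, C2, carries four things: the hydroxyl oxygen O7, a methyl group with C8 as its carbon, the vinyl group, and one hydrogen. O7 has H7 on it and nothing else besides C2.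

Read as a job of transfer, the step takes two pieces off the alcohol and hands one to each end of ethylene. H7 leaves O7 and ends up on C9. The methyl group leaves C2, with its three hydrogens on it, and ends up on C1. The C1-C9 bond drops to a single bond, and the C2-O7 bond rises to a double bond. The hydrogen on C2 stays where it is, and the two hydrogens on C9 and on C1 stay as well. The double bond of the vinyl group is drawn the same on both sides, and its carbons carry no labels. At the saddle point the reacting atoms C9, C1, C8, C2, O7 and H7 form a ring of six atoms.

Two molecules come out of the step: acrolein, `C=CC=O`, an aldehyde with the vinyl group on its carbonyl carbon, and propane, `[CH3:9][CH2:1][CH3:8]`, a three-carbon chain with C1 in the middle.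

Gas phase, electronic energies, barriers from the separated molecules; the geometries come from B3LYP-D3(BJ)/def2-SVP. 86.1 kcal/mol at M06-2X/def2-TZVP, 87.2 kcal/mol at ωB97M-V/def2-TZVP: this step's barrier moves by +1.1 kcal/mol between the two. Among the 68 steps of its class computed alike the median move is -0.3 kcal/mol; between -1.1 kcal/mol and +1.4 kcal/mol lie eight of ten: this step lies inside that span. A small median move, -0.3 kcal/mol: what counts on a next step of this class computed alike is the allowance, 1.7 kcal/mol around the barrier at M06-2X/def2-TZVP with the median added: it held in eight of ten or more of these steps. For this step the sum is 85.8 kcal/mol and the barrier at ωB97M-V/def2-TZVP 87.2 kcal/mol: 1.4 kcal/mol apart, within the allowance; with nothing added the two barriers lie 1.1 kcal/mol apart; this step is one of the 68 steps counted.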